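`C[C@H:3]1[C:1](=O)[CH:9]=[C:4]1c1ccco1`

A methyl group and a hydrogen sit on C3, which is drawn as a stereocentre, and a furan ring sits on C4, joined through the furan carbon next to the furan oxygen, in the reaction `C[C@H:3]1[C:1](=O)[CH:9]=[C:4]1c1ccco1>>C/[CH:3]=[C:4](/c1ccco1)[CH:9]=[C:1]=O`. The step drawn here, read from left to right, is an electrocyclic ring opening of a cyclobutenone to a vinylketene. The reactant is a four-membered carbocycle that carries a ketone and one ring double bond. C1 is the carbonyl carbon of that ring, bonded to C3 and to C9, and C9 bears one hydrogen and is doubly bonded to C4. C3 stands between the carbonyl carbon and C4. The product is an open chain, drawn from C3 through C4 and C9 to C1. C1-C3 breaks, and this is the one bond of the ring that is lost; no bond forms between atoms that were apart in the reactant. C4-C3 rises to a double bond, drawn with the methyl group on C3 trans to the furan ring on C4. C9-C4 drops to a single bond. C1-C9 rises to a double bond. In the product C1 is the central carbon of the ketene unit, the carbon between C9 and the oxygen. A reaction energy is the difference between the reactant and the product, each at its lowest located minimum; the energies are electronic, in the gas phase; both levels are run on one set of geometries, from B3LYP-D3(BJ)/def2-SVP. This step's reaction energy is 0.4 kcal/mol at B3LYP-D3(BJ)/def2-SVP and -0.5 kcal/mol at B3LYP-D3(BJ)/def2-TZVP; that is a shift of -0.9 kcal/mol; the reaction energy's sign turns between the two levels. Among the 919 steps counted for this class, the median shift is -1.8 kcal/mol and eight of ten fall between -2.9 kcal/mol and -0.7 kcal/mol; this step is among those counted and lies inside that span. With a further step of this class in hand, take 1.8 kcal/mol off the value at B3LYP-D3(BJ)/def2-SVP, and the result estimates that step's reaction energy at B3LYP-D3(BJ)/def2-TZVP, with a margin of 1.1 kcal/mol (how far that span reaches from its median); the margin is on the shift between the two levels alone, not on how accurate either level is. For this step the rule yields 0.4 kcal/mol less 1.8 kcal/mol, that is -1.4 kcal/mol, where B3LYP-D3(BJ)/def2-TZVP gives -0.5 kcal/mol, 0.9 kcal/mol away, inside the margin. For steps of this kind the more reliable ωB97M-V/def2-TZVP puts the reaction energy about 4 kcal/mol higher than B3LYP-D3(BJ)/def2-TZVP does, which would make it about +4 kcal/mol for this step. In electronic energy the step is therefore uphill, not downhill.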